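`C[C:8](=[O:5])[CH-:7][N+:3]#[C:6]c1ccccc1Cl`

C6-O5 has to be made in `C[C:8](=[O:5])[CH-:7][N+:3]#[C:6]c1ccccc1Cl>>C[c:8]1[o:5][c:6](-c2ccccc2Cl)[n:3][cH:7]1`, and what gets undone is multiple-bond character at C8-O5 and C6-N3. As drawn, from left to right, this step is a ring closure of a C-acyl nitrile ylide to an oxazole. Reactant side, for my own reference: an open chain carrying two formal charges. A methyl group is on the carbonyl carbon C8, and O5 is the carbonyl oxygen. C7 is joined to C8 and carries one hydrogen and the negative charge. N3 is joined to C7, carries the positive charge and is triple-bonded to C6. C6 is the nitrile carbon and bears an ortho-chlorophenyl group, with the chlorine on the ring carbon next to the point of attachment. Product side: a neutral five-membered ring, the oxazole. Reading round it from the oxygen gives O5, C6, N3, C7, C8, and C8 is bonded back to O5. The new link ties the carbonyl oxygen to the nitrile carbon, and no bond breaks outright. Worth writing the ring in its Kekulé form: C8-O5 drops to a single bond, C6-N3 is a double bond where the ylide has a triple one, and C7-C8 rises to a double bond.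

Reaction energies are differences between the reactant and the product, each at its lowest located minimum; one set of geometries, optimised at B3LYP-D3(BJ)/def2-SVP, serves both levels; electronic energies in the gas phase are used throughout. This step's reaction energy is -37.8 kcal/mol at B3LYP-D3(BJ)/def2-SVP and -45.8 kcal/mol at ωB97M-V/def2-TZVP: a shift of -8.0 kcal/mol. For this class (54 counted steps), the same change of level shifts the reaction energy by -7.9 kcal/mol in the median, by -8.7 kcal/mol to -6.6 kcal/mol in eight of ten; this step is among those counted and lies inside that span. Given a further step of the class, the class's rule gives that step's reaction energy at ωB97M-V/def2-TZVP as the one at B3LYP-D3(BJ)/def2-SVP less 7.9 kcal/mol, allowing 1.3 kcal/mol (how far that span reaches from its median); such a margin covers the move from one level to the other and says nothing of the error left at the second. Worked on this step, -37.8 kcal/mol less 7.9 kcal/mol makes -45.7 kcal/mol, where ωB97M-V/def2-TZVP gives -45.8 kcal/mol; the two values lie 0.1 kcal/mol apart, inside the margin; if the 7.9 kcal/mol is left out, the gap comes to 8.0 kcal/mol.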